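`O=[C:6]=[CH:4]C(F)(F)F.CC(C(C)C)=[C:9]=[O:2]`

Two bonds form in this reaction, C4-C9 and C6-O2, and in the same step C4-C6 drops to a single bond and C9-O2 drops to a single bond. The full change, with the reacting atoms labelled, is `O=[C:6]=[CH:4]C(F)(F)F.CC(C(C)C)=[C:9]=[O:2]>>C/C(C(C)C)=[C:9]1\[C@H:4](C(F)(F)F)[C:6](=O)[O:2]1`.

These four atoms come from two ketenes, two atoms from each. One molecule is `O=C=CC(F)(F)F`, labelled `O=[C:6]=[CH:4]C(F)(F)F`. Here C6 is the central carbon of the ketene and carries an unlabelled oxygen, and C4 is the end carbon, which bears one hydrogen and the trifluoromethyl group. The other molecule is `CC(=C=O)C(C)C`, labelled `CC(C(C)C)=[C:9]=[O:2]`. In this one, C9 is the central carbon and O2 is its oxygen, and the unlabelled end carbon bears a methyl group and an isopropyl group. The two carbons of the ketene unit react in the first molecule, and the central carbon and the oxygen react in the second.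

The product is `C/C(=C1/OC(=O)[C@H]1C(F)(F)F)C(C)C`, labelled `C/C(C(C)C)=[C:9]1\[C@H:4](C(F)(F)F)[C:6](=O)[O:2]1`. Its four-membered ring runs through C9, C4, C6 and O2, and it is a cyclic ester. C6 holds the unlabelled oxygen as a carbonyl group and is bonded to the ring oxygen O2. C4 is a ring carbon between C6 and C9 and bears the hydrogen and the trifluoromethyl group, and it is drawn as a stereocentre of defined configuration. C9 is bonded to O2 and C4 and has a double bond to the former end carbon of its ketene. That carbon stands outside the ring and bears the methyl and isopropyl groups, and this exocyclic double bond is also drawn with a defined configuration. No atom is lost and no hydrogen moves: the product holds every atom of both ketenes.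

This reaction's class has a card, which rests on 30 reactions of our own computing; each is, as drawn, a [2+2] cycloaddition of two ketenes to a 4-alkylidene beta-lactone (the diketene type), and has a path that joins its two ends; all of them pair ketene or a monosubstituted ketene with a disubstituted ketene, come from parent structures in which the group on the end carbon of one ketene and the second group, beside methyl, on the end carbon of the other are varied, and have 11 to 14 non-hydrogen atoms in all. Energies are electronic energies at ωB97M-V/def2-TZVP//B3LYP-D3(BJ)/def2-SVP in the gas phase; a barrier counts from the separated molecules. The card's median barrier is 16.6 kcal/mol, and eight of ten of its barriers lie between 10.9 kcal/mol and 21.1 kcal/mol. Tried on its own members, each left out in turn, the median of the others misses the calculated barrier by 3.7 kcal/mol on the mean; 33% of these estimates lie within two kcal/mol. For this reaction the estimate, the median of the other members, is 16.6 kcal/mol. The calculation gives a barrier of 27.2 kcal/mol. That lies over the upper end of the span of the card's middle eight tenths. The estimate missed by 10.6 kcal/mol, too low; that is larger than the card's mean error of 3.7 kcal/mol. At the saddle point, for C4-C9 eight of ten of the card's reactions have 1.65 Å to 2.11 Å, the card estimates 1.90 Å, and the calculation gives 2.04 Å; for C6-O2 eight of ten of the card's reactions have 2.09 Å to 2.48 Å, the card estimates 2.41 Å, and the calculation gives 1.98 Å. The saddle point is early, judged by how far the bond changes have come.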